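In `O=[C:3]1[CH2:9][CH2:5][O:4]1` a carbonyl oxygen sits on C3, and C3 is also bonded to the ring oxygen O4 and to the methylene carbon C9; the second methylene carbon, C5, links C9 to O4. The ring of this reactant has four atoms. The reaction as drawn is `O=[C:3]1[CH2:9][CH2:5][O:4]1>>O=[C:3]=[O:4].[CH2:9]=[CH2:5]`. The step drawn here, read from left to right, is a loss of carbon dioxide from a beta-lactone ([2+2] cycloreversion to an alkene). Two separate molecules stand on the product side. One is carbon dioxide, `O=[C:3]=[O:4]`, in which C3 carries O4 and the carbonyl oxygen. The other is ethene, `[CH2:9]=[CH2:5]`, made up of C9 and C5 with their hydrogens. The bonds C9-C3 and C5-O4 are lost. O4-C3 and C9-C5 each rise to a double bond. Hydrogen is the only substituent at the ring carbons: two on C9, two on C5 and none on C3. By reaction energy is meant the difference between the separate, relaxed molecules of the two sides; all energies are electronic energies in the gas phase; the geometries come from B3LYP-D3(BJ)/def2-SVP and stay the same at both levels. From B3LYP-D3(BJ)/def2-SVP to ωB97M-V/def2-TZVP this step's reaction energy goes from -9.4 kcal/mol to -9.0 kcal/mol: a shift of +0.4 kcal/mol. For this class (172 counted steps), the median shift is +1.2 kcal/mol and eight of ten fall between +0.3 kcal/mol and +1.7 kcal/mol; this step is among those counted and lies inside that span. Given a further step of the class, add 1.2 kcal/mol to the value at B3LYP-D3(BJ)/def2-SVP, and the result estimates that step's reaction energy at ωB97M-V/def2-TZVP, usually to within 0.9 kcal/mol, as far as that span reaches from the median; it is the shift's spread that the margin measures: how near either level comes to the true value is another matter. On this step: -9.4 kcal/mol plus 1.2 kcal/mol gives -8.2 kcal/mol, where ωB97M-V/def2-TZVP gives -9.0 kcal/mol; the two values lie 0.8 kcal/mol apart, inside the margin.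

How often such an estimate holds was counted on some computed cases of the class; for further cases it may hold less often.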